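What could the forecaster see, and what could it not? It could see the drawn structures, the bonds that change, the level and the medium. It could see no number of the calculation. The step as drawn runs `COC(=O)C[C@:2]12[N:4]=[N:5][C@H:3]([N:6]=[N:9]1)[C:11](C)=[CH:7]2>>COC(=O)C[c:2]1[n:4][n:5][cH:3][c:11](C)[cH:7]1.[N:6]#[N:9]`.

As drawn, from left to right, this step is a retro-Diels-Alder loss of dinitrogen from the bicyclic adduct of an azine and an alkyne.

What does the drawing alone settle? C2 and C3 are the two bridgeheads of the cage, and three bridges join them: one through N4 and N5, one through N6 and N9, one through C7 and C11. C2 carries the methylene group with the ester, C3 carries a hydrogen, and C11 carries a methyl group. C2-N9 and N6-C3 break, so the bridge of N6 and N9 leaves as `N#N`. The atoms left behind make up the ring of `COC(=O)Cc1cc(C)cnn1`.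

The drawing settles nothing about energy or about the shape of the top of the path, so those had to be guessed. The forecaster argued that the step would release a great deal of energy, with the triple bond of dinitrogen and the new ring on the product side. A step with so large a driving force should have a low barrier, and it should pass through a transition state early on the path. The forecaster expected the two breaking bonds to be stretched beyond their normal length at that point and to be still short of severed. The forecaster reasoned that C2-N9 should be a bit weaker than N6-C3 because C2 carries the ester-bearing methylene group and C3 only a hydrogen. It expected C2-N9 to stand somewhat longer than N6-C3 at the transition state.

Before any energy can be weighed, its terms have to be fixed. Unless the sentence names something else, read every energy as electronic energy at ωB97M-V/def2-TZVP on geometries from B3LYP-D3(BJ)/def2-SVP in the gas phase and every barrier as measured from the reactant at its lowest located minimum.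

Is there energy to be had from the step at all? For the whole step the calculation gives a reaction energy that comes to -61.6 kcal/mol between the separate, relaxed molecules of the two sides, in electronic energy at ωB97M-V/def2-TZVP//B3LYP-D3(BJ)/def2-SVP in the gas phase.

What sort of point lies at the top of the path, and what moves there? The optimised structure has a single imaginary frequency of 412i cm-1. C2-N9 makes up 51% of the stretching of the two breaking bonds in the imaginary mode, and N6-C3 makes up 49% of the stretching of the two breaking bonds in the imaginary mode. The path runs in one stage.

How high is that point? The climb to it comes out as a barrier that comes to 1.9 kcal/mol above the reactant at its lowest located minimum, in electronic energy at ωB97M-V/def2-TZVP//B3LYP-D3(BJ)/def2-SVP in the gas phase. The blind forecast of 14.0 kcal/mol for the barrier in electronic energy above the reactant at its lowest located minimum at ωB97M-V/def2-TZVP//B3LYP-D3(BJ)/def2-SVP in the gas phase was 12.1 kcal/mol too high.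

Next, the geometry: how long are the breaking bonds at the top? The path opens with C2-N9 measuring 1.53 Å at the reactant end of the path and reaches C2-N9 measuring 1.69 Å at the transition state. The forecast of 2.25 Å for C2-N9 was 0.56 Å too long.

The other breaking bond gets the same test. The optimised structures show N6-C3 measuring 1.52 Å at the reactant end of the path and then N6-C3 measuring 1.67 Å at the transition state. The forecast of 2.12 Å for N6-C3 was 0.45 Å too long.

Lengths leave open how much of each bond has gone, and what the ring has done meanwhile. By bond order is meant the Wiberg bond order in the IAO basis, by charge the IAO charge, at B3LYP-D3(BJ)/def2-SVP. The saddle point carries C2-N9 with a bond order of 0.70 at the transition state and N6-C3 with a bond order of 0.73. Around the ring, the same structure has N5-N4 with a bond order of 1.82, C7-C11 with a bond order of 1.72 and C2-N4 with a bond order of 1.03. The departing pair stands at N9-N6 with a bond order of 2.19.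

Does charge shift on the way up? At the bridgehead the values are a charge of 0.14 e on C2 at the reactant end of the path and a charge of 0.14 e on C2 at the transition state. On the nitrogen bound to it they are a charge of -0.09 e on N9 at the reactant end of the path and a charge of -0.06 e on N9 at the transition state.

One question remains: where on the path does the top lie? C2-N9 stands at 22% of its change in bond order, and N6-C3 stands at 21% of its change in bond order. At the transition state, C2-N9 and N6-C3 are about equally far along, with a synchronicity of 0.96 at the transition state. The blind forecast that the transition state would be early holds: the transition state is early.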